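Two bonds have to be made in `N#CC[C:4]#[N+:3][S-:8].COC[C:9](c1ncco1)=[O:2]>>COC[C@:9]1(c2ncco2)[C:4](CC#N)=[N:3][S:8][O:2]1`: C4-C9 and S8-O2. As drawn, from left to right, this step is a 1,3-dipolar cycloaddition of a nitrile sulfide to a carbonyl group. This way round is one of two ways in which these two partners could add; calculation alone does not settle which way such partners take in an experiment.

In the nitrile sulfide, C4 is triply bonded to N3, which bears a formal plus charge, and N3 is singly bonded to S8, which bears a formal minus charge. Beyond that chain, C4 carries a cyanomethyl group: a methylene carbon with a cyano group on it. The other molecule is a ketone. Its carbonyl carbon C9 is double-bonded to O2 and carries two substituents: a methoxymethyl group and an oxazole ring, attached through the ring carbon that lies between the ring nitrogen and the ring oxygen. The carbon end of the nitrile sulfide, C4, bonds to the carbonyl carbon C9, and the sulfur end, S8, bonds to the carbonyl oxygen O2. C9-O2 drops to a single bond. C4-N3, a triple bond in the reactant as drawn, stands as a double bond in the product. The new ring has five members: C9, C4, N3, S8 and O2. C9 now bears O2, C4, the methoxymethyl group and the oxazole ring, and it is a stereocentre drawn with one configuration. C4 keeps its cyanomethyl group beside the double bond to N3, and S8 links N3 to O2, with both formal charges gone.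

On geometries from B3LYP-D3(BJ)/def2-SVP throughout: electronic energies in the gas phase, with barriers from the separated molecules. The barrier of this step: 15.7 kcal/mol at B3LYP/def2-SVP; 5.1 kcal/mol at B3LYP-D3(BJ)/def2-SVP; the move, -10.6 kcal/mol. Eight of ten of the 52 steps of its class computed alike show a move between -9.1 kcal/mol and -6.0 kcal/mol, with a median of -7.7 kcal/mol: this step lies under the lower end of that span. Take what B3LYP/def2-SVP gives for the barrier of a next step computed alike, add the class's median, and the result estimates the B3LYP-D3(BJ)/def2-SVP barrier within an allowance of 1.7 kcal/mol: in eight of ten cases or more a counted step stayed within the allowance. If nothing is added, this step's barrier at B3LYP/def2-SVP is 10.6 kcal/mol off the one at B3LYP-D3(BJ)/def2-SVP; the class's median added gives a sum of 8.0 kcal/mol, 2.9 kcal/mol away: outside the allowance. This step does not belong to the 52 steps counted.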